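The bonds to be made in `CC[N+:2](=[CH2:3])[O-:5].C/[N:9]=[CH:8]/CC(F)(F)F>>CC[N:2]1[CH2:3][N:9](C)[C@@H:8](CC(F)(F)F)[O:5]1` are C3-N9, from the methylene carbon of the nitrone to the imine nitrogen, and O5-C8, from the nitrone oxygen to the imine carbon. The step drawn here, read from left to right, is a 1,3-dipolar cycloaddition of a nitrone to an imine.

What has to give way for them? C3-N2 drops to a single bond, and N9-C8 drops to a single bond.

What does the nitrone carry at its reacting atoms? N2 bears an ethyl group and the formal positive charge. It is double-bonded to C3, a methylene end, and single-bonded to O5, which bears the formal negative charge.

And the imine? N9 bears a methyl group. C8 bears one hydrogen and a methylene group joined to a trifluoromethyl group.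

What does the product look like? It is a ring of five atoms, in the order N2, C3, N9, C8, O5, and neither N2 nor O5 carries a formal charge. N9 has three single bonds, to C3, C8 and the methyl group. C8 is drawn as a stereocentre, with one configuration.

A barrier is counted from the separated molecules; all barriers rest on electronic energies from B3LYP-D3(BJ)/def2-SVP; no structure was relaxed in a solvent model: each such model acts on the gas-phase geometries as they are. This step's numbers are for its exo transition state. The barrier of this step is 14.3 kcal/mol in a conductor-like polarizable continuum model of acetonitrile, 13.1 kcal/mol in the SMD (solvation model based on density) continuum model of acetonitrile; the shift with the change of model is -1.2 kcal/mol. In the class as counted, 65 steps, the same change of model shifts the barrier by -1.1 kcal/mol in the median, and by -1.7 kcal/mol to -0.6 kcal/mol in eight of ten; this step is one of the counted; it lies within that span. Should a further step of the class come up, the barrier in the SMD model of acetonitrile is estimated as the one in the conductor-like model of acetonitrile less 1.1 kcal/mol, the margin being 0.6 kcal/mol (so far does the span reach from its median); such a margin leaves each model's own error aside; with 0.6 kcal/mol of margin on 1.1 kcal/mol, eight cases of ten share the sign of the shift, while its size runs from -1.7 kcal/mol to -0.6 kcal/mol. On the present step 14.3 kcal/mol less 1.1 kcal/mol comes out at 13.2 kcal/mol, beside 13.1 kcal/mol computed in the SMD model of acetonitrile, so that 0.1 kcal/mol lies between the two, inside the margin; had nothing been taken off, 1.2 kcal/mol would lie between the two.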